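Question: for the rearrangement `C=[C:6]=[N:5][C:7]1(N)[CH2:3][C:1]1(C)[NH2:9]>>C=[C:6](/[N:5]=[C:7](/N)[C:1](C)=[CH2:3])[NH2:9]`, how high is the barrier at the level of its geometries, and how does that number move when other levels are applied to the same stationary points?

Answer. Begin with the bonds. C6-N9 forms. C7-C3 breaks, and C1-N9 breaks. In the reactant `C=[C:6]=[N:5][C:7]1(N)[CH2:3][C:1]1(C)[NH2:9]` the carbons C7, C3 and C1 make up a three-membered ring. C7 carries an amino group and the nitrogen N5. N5 is doubly bonded to C6, which is in turn doubly bonded to a terminal methylene group. C1 carries a methyl group and the amino nitrogen N9. With C7-C3 lost the small ring is opened, and N9 leaves C1 to become attached to C6. The remaining bonds adjust as the drawings show: C6-N5 drops to a single bond, C7-N5 rises to a double bond, and C1-C3 rises to a double bond. The product `C=[C:6](/[N:5]=[C:7](/N)[C:1](C)=[CH2:3])[NH2:9]` is an open chain in which C6 holds the migrated amino group and C1 is part of a new methylene-terminated double bond. At the saddle point the reacting atoms C6, N5, C7, C3, C1 and N9 form a ring of six atoms.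

An energy is now needed, and its convention is stated once: barriers are counted from the minimum at the reactant end of the path; unless something else is named they are given in electronic energy, in the gas phase, at B3LYP-D3(BJ)/def2-SVP. How high is the climb from the reactant minimum to this six-membered saddle point? The calculation gives a 33.7 kcal/mol barrier in electronic energy above the minimum at the reactant end of the path at B3LYP-D3(BJ)/def2-SVP in the gas phase. Where does the path end relative to its start? The calculation gives a reaction energy of -28.5 kcal/mol in electronic energy between the minima at the two ends of the path at B3LYP-D3(BJ)/def2-SVP in the gas phase.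

What does the dispersion term contribute to the barrier? Comparison with the same functional and basis set, taken with the term switched off, shows that at B3LYP-D3(BJ)/def2-SVP, in electronic energy, the D3(BJ) dispersion term lowers the barrier, counted from the minimum at the reactant end of the path, by 1.1 kcal/mol. For the energy of reaction that variant yields a reaction energy of -27.7 kcal/mol in electronic energy between the minima at the two ends of the path at B3LYP/def2-SVP//B3LYP-D3(BJ)/def2-SVP in the gas phase.

Next in line is another functional with another basis set. How does the barrier respond? According to the calculation, going from B3LYP-D3(BJ)/def2-SVP to M06-2X/def2-TZVP//B3LYP-D3(BJ)/def2-SVP, in electronic energy in the gas phase, raises the barrier, counted from the minimum at the reactant end of the path, by 2.6 kcal/mol. The reaction energy there is found as a reaction energy of -24.8 kcal/mol in electronic energy between the minima at the two ends of the path at M06-2X/def2-TZVP//B3LYP-D3(BJ)/def2-SVP in the gas phase.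

A third functional is taken with that same basis set. Here going from B3LYP-D3(BJ)/def2-SVP to ωB97M-V/def2-TZVP//B3LYP-D3(BJ)/def2-SVP, in electronic energy in the gas phase, moves the barrier, counted from the minimum at the reactant end of the path, by 0.8 kcal/mol, which counts as about the same. The calculation gives a reaction energy of -26.2 kcal/mol in electronic energy between the minima at the two ends of the path at ωB97M-V/def2-TZVP//B3LYP-D3(BJ)/def2-SVP in the gas phase.

What do the four barriers look like side by side? The calculation finds that, with the saddle point and the minima on both sides kept as optimised at B3LYP-D3(BJ)/def2-SVP, the barrier in electronic energy above the minimum at the reactant end of the path in the gas phase comes to 34.8 kcal/mol at B3LYP/def2-SVP, 36.3 kcal/mol at M06-2X/def2-TZVP, 34.6 kcal/mol at ωB97M-V/def2-TZVP and 33.7 kcal/mol at B3LYP-D3(BJ)/def2-SVP.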